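Look at what sits around the reacting atoms in the drawing: `c1c(ccc(c1)Cl)N/C(NC#N)=N/[C@@H]1c2c(OC(C)(C)[C@H]1O)ccc(c2)[C:1](c1ccccc1)=[CH2:5].C[CH:6]C>>c1c([C:1]([CH2:5][CH:6](C)C)c2ccccc2)ccc2c1[C@@H](/N=C(\NC#N)Nc1ccc(cc1)Cl)[C@@H](C(C)(O2)C)O`. C1 carries two aromatic rings, a plain phenyl group and the benzene ring of the substrate's fused ring system. C5 is a bare methylene group, joined to C1 by the double bond. C6 is the radical carbon of the isopropyl radical, with two methyl groups on it. The oxygen ring fused to that benzene ring carries a hydroxyl group, two methyl groups of its own and the side chain with the cyano and chlorophenyl groups; none of these stands on a reacting atom. The drawing shows an addition of a carbon radical at the methylene end of a vinyl arene.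

Reading across the arrow, one new bond appears: C5-C6 forms. C5-C1 becomes single, and in the product the radical centre is C1, between its two rings. That leaves plain questions. How close are C5 and C6 at the saddle point? How much has the double bond stretched there? What does the step cost, and what does it give back?

The transition state has C5-C6 at 2.35 Å at the saddle point. The other bond in play has C5-C1 at 1.33 Å at the start of the path, a C5-C1 distance of 1.36 Å in the transition structure and a C5-C1 distance of 1.50 Å at the product end.

Now the energies. Here, energies are gas-phase electronic energy, counted from the complex of the two partners. The origin of both geometries and energies is OrbMol v2, which is a neural network potential. The step has a barrier of 5.8 kcal/mol. On the product side, the calculation shows a reaction energy of -29.6 kcal/mol, between the minima at either end. Only one starting arrangement and conformer of the partners was followed. The potential imitates ωB97M-V in def2-TZVPD.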